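Nothing is taken on trust here, so start with what can be read off the drawing at the reactant end. The starting molecule is `FC(F)(F)O/[CH:8]=[CH:7]/COC/[CH:9]=[CH:4]/[CH:6]=[CH2:2]`, a single chain. At one end stands a diene made of C2, C6, C4 and C9. At the other end stands the alkene C8-C7, and C8 carries the trifluoromethoxy group. Between C9 and C7 runs a tether of a methylene group, an ether oxygen and a second methylene group.

The product is `FC(F)(F)O[C@H:8]1[CH2:2][CH:6]=[CH:4][C@@H:9]2COC[C@@H:7]21`. Reading one drawing against the other gives the list of changes. C2-C8 forms. C9-C7 forms. C6-C4 rises to a double bond. C2-C6 drops to a single bond, C4-C9 drops to a single bond, and C8-C7 drops to a single bond. The product so contains a six-membered carbon ring joined along one edge to a five-membered ring that holds the ether oxygen.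

The drawings say what changes and are silent on everything else. What remains open? How many stages does the path have? Where on it lies the transition state? How far have the two new bonds come there? How high is the barrier?

Two conventions have to be fixed, or the numbers mean nothing. On energies, what follows is electronic energy at B3LYP-D3(BJ)/def2-SVP in the gas phase wherever nothing else is named, with each barrier counted from the minimum at the reactant end of the path. On bonding, by bond order is meant the Wiberg bond order in the IAO basis.

Take the number of stages as the opening question: in the calculation the path runs in one stage.

Now walk along it. What must be known at the start of the stretch is how far apart the two pairs of carbon atoms stand and what the energy is there: at 1% of the stretch of the path in which the bonds change the electronic energy at B3LYP-D3(BJ)/def2-SVP in the gas phase is 12.6 kcal/mol above the minimum at the reactant end of the path, with C2-C8 at 2.70 Å (bond order 0.06), C9-C7 at 2.64 Å (0.05).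

The next thing to look for is the top of the profile, and again the same two distances and their bond orders. According to the computed path, the transition state lies at 44% of the stretch of the path in which the bonds change. The carbon pairs and the energy can be inspected at that very place: at 44% of the stretch of the path in which the bonds change the electronic energy at B3LYP-D3(BJ)/def2-SVP in the gas phase is 22.1 kcal/mol above the minimum at the reactant end of the path, with C2-C8 at 2.23 Å (bond order 0.36), C9-C7 at 2.28 Å (0.31).

Has one of the new bonds come further than the other at this point? On this the bond orders speak: at the transition state, C2-C8 and C9-C7 are about equally far along. And how is the position of the saddle point to be judged against the whole of the bond changes? Here judged by how far the bond changes have come, the transition state is early.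

A sceptic also wants to see where each new bond passes its midpoint. For one of them, C2-C8 reaches half of its change at 53% of the stretch of the path in which the bonds change. For the other, C9-C7 reaches half of its change at 56% of that stretch.

That leaves the height. The path's own profile yields a barrier of 22.1 kcal/mol in electronic energy above the minimum at the reactant end of the path at B3LYP-D3(BJ)/def2-SVP in the gas phase. One model alone deserves a cross-check, and single-point energies on the same geometries provide a barrier of 26.2 kcal/mol in electronic energy above the minimum at the reactant end of the path at ωB97M-V/def2-TZVP//B3LYP-D3(BJ)/def2-SVP in the gas phase.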